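The step under discussion is `CC(=O)OC[C:6]#[N+:2][N-:9][CH:8]=[CH2:5]>>CC(=O)OC[C:6]1=[N:2][N:9]=[CH:8][CH2:5]1`. One bond has to be made, C6-C5, and none is drawn as broken; the remaining changes lie in the bonds of the chain that links its two ends. C6-N2 is drawn triple on the left and double on the right. N9-C8 rises to a double bond. C8-C5 drops to a single bond. The positive charge drawn on N2 and the negative charge drawn on N9 are both absent from the product. C6 carries a methylene group bearing the ester group, and this substituent takes no part in the drawn changes. The chain C6, N2, N9, C8, C5 is open in `C=C[N-][N+]#CCOC(C)=O`, and its two ends are joined on the right. The product `CC(=O)OCC1=NN=CC1` contains a ring of five atoms.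

As drawn, from left to right, this step is a 1,5-electrocyclisation of an N-vinyl nitrile imine.

Three questions are open. How high is the barrier of this step? From which point is it counted? And how far does the figure move when the same geometries are taken to other levels?

One convention serves from here on: the level is ωB97M-V/def2-TZVP//B3LYP-D3(BJ)/def2-SVP in the gas phase and the energies are given in electronic energy, unless something else is named; a barrier is counted from the reactant at its lowest located minimum. On that convention, this step has a barrier in electronic energy above the reactant at its lowest located minimum at ωB97M-V/def2-TZVP//B3LYP-D3(BJ)/def2-SVP in the gas phase that comes to 13.3 kcal/mol.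

The starting point of the count comes next. The minimum at the reactant end of the path is a starting point of its own. Counted from there, the step shows a barrier in electronic energy above the minimum at the reactant end of the path at ωB97M-V/def2-TZVP//B3LYP-D3(BJ)/def2-SVP in the gas phase that comes to 13.3 kcal/mol.

The level of theory is the other choice, and five levels are on hand for this saddle point. Side by side, the barrier in electronic energy above the reactant at its lowest located minimum in the gas phase, always with the saddle point and the minima on both sides as optimised at B3LYP-D3(BJ)/def2-SVP, comes to 16.6 kcal/mol at B3LYP-D3(BJ)/def2-SVP, 14.3 kcal/mol at B3LYP-D3(BJ)/6-31G(d), 15.9 kcal/mol at M06-2X/6-311+G(d,p), 15.6 kcal/mol at ωB97X-D/def2-TZVP and 13.3 kcal/mol at ωB97M-V/def2-TZVP.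

Three of these levels can also be set against the one that supplied the geometries. Going from B3LYP-D3(BJ)/def2-SVP to B3LYP-D3(BJ)/6-31G(d)//B3LYP-D3(BJ)/def2-SVP, in electronic energy in the gas phase, lowers the barrier, counted from the reactant at its lowest located minimum, by 2.3 kcal/mol. Going from B3LYP-D3(BJ)/def2-SVP to M06-2X/6-311+G(d,p)//B3LYP-D3(BJ)/def2-SVP, in electronic energy in the gas phase, moves the barrier, counted from the reactant at its lowest located minimum, by 0.7 kcal/mol, which counts as about the same. Going from B3LYP-D3(BJ)/def2-SVP to ωB97X-D/def2-TZVP//B3LYP-D3(BJ)/def2-SVP, in electronic energy in the gas phase, moves the barrier, counted from the reactant at its lowest located minimum, by 1.0 kcal/mol, which counts as about the same.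

What remains is where the step leads. The path ends with a -37.6 kcal/mol reaction energy in electronic energy between the minima at the two ends of the path at B3LYP-D3(BJ)/def2-SVP in the gas phase. The step has a -49.5 kcal/mol reaction energy in electronic energy between the minima at the two ends of the path at ωB97M-V/def2-TZVP//B3LYP-D3(BJ)/def2-SVP in the gas phase.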